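`CC(=O)[N-:2][N+:8](C)=[CH2:6].COC(=O)O[CH:3]=[CH2:7]`

Note to self, groups at the reacting atoms: an acetyl group sits on N2, a methyl group on N8, and a methoxycarbonyloxy group on C3. The step as drawn: `CC(=O)[N-:2][N+:8](C)=[CH2:6].COC(=O)O[CH:3]=[CH2:7]>>COC(=O)O[C@H:3]1[N:2](C(C)=O)[N:8](C)[CH2:6][CH2:7]1`. As drawn, from left to right, this step is a 1,3-dipolar cycloaddition of an azomethine imine to an alkene.

Left side, two molecules. The dipole is `[CH2:6]=[N+:8](C)[N-:2]C(C)=O`: N2 carries the negative formal charge, N8 carries the positive one, and N8 is double-bonded to the methylene carbon C6. Its partner is `[CH2:7]=[CH:3]OC(=O)OC`, methyl vinyl carbonate. Its double bond links C3, which holds one hydrogen and the carbonate oxygen, to the terminal methylene carbon C7.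

Right side, one neutral molecule: `COC(=O)O[C@@H:3]1[CH2:7][CH2:6][N:8](C)[N:2]1C(C)=O`, a pyrazolidine with five ring atoms. C6-C7 forms between the two methylene carbons, and N2-C3 forms between the anionic nitrogen and the oxygen-bearing carbon. C6-N8 drops to a single bond, and C7-C3 drops to a single bond. No atom leaves either molecule, and the formal charges on N2 and N8 are gone. C3, now bonded to N2, C7, its hydrogen and the carbonate oxygen, is a stereocentre, drawn with one configuration.

Both levels are run on one set of geometries, from B3LYP-D3(BJ)/def2-SVP; a reaction energy is the difference between the separate, relaxed molecules of the two sides; all energies are electronic energies in the gas phase. This step's reaction energy is -49.5 kcal/mol at B3LYP-D3(BJ)/def2-SVP and -51.5 kcal/mol at ωB97M-V/def2-TZVP; that is a shift of -2.0 kcal/mol. Over 238 counted steps of this class, shifts run from -2.9 kcal/mol to -0.7 kcal/mol in eight cases of ten, with a median of -1.9 kcal/mol; among those counted, this step lies inside that span. For a further step of this class, the estimate of the reaction energy at ωB97M-V/def2-TZVP is the value at B3LYP-D3(BJ)/def2-SVP less 1.9 kcal/mol, usually to within 1.2 kcal/mol, that span's farthest reach from its median; the margin is on the shift between the two levels alone, not on how accurate either level is. This step by the rule: -49.5 kcal/mol less 1.9 kcal/mol comes to -51.4 kcal/mol; at ωB97M-V/def2-TZVP the calculation gives -51.5 kcal/mol; the two values lie 0.1 kcal/mol apart, inside the margin.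

How often such an estimate holds was counted on some computed cases of the class; for further cases it may hold less often.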